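`C[CH2:1][OH:3].FC(F)(F)[C:6](C1CC1)=[O:7]>>C[CH:1]=[O:3].FC(F)(F)[C@H:6](C1CC1)[OH:7]`

`C[CH2:1][OH:3].FC(F)(F)[C:6](C1OCCO1)=[O:7]>>C[CH:1]=[O:3].FC(F)(F)[C@H:6](C1OCCO1)[OH:7]`

Read from left to right, both reactions drawn here are of one class: each is an uncatalysed transfer of two hydrogens from an alcohol to a carbonyl group.

In both the cyclopropyl member and the 1,3-dioxolan-2-yl member the alcohol is ethanol, and the carbonyl partner is a ketone whose carbonyl carbon C6 carries a trifluoromethyl group. Ethanol gives up two hydrogens: H1 from its carbinol carbon C1 and H3 from its hydroxyl oxygen O3. The H1-C1 and O3-H3 bonds break. On the ketone, the H1-C6 bond forms at the carbonyl carbon and the H3-O7 bond forms at the carbonyl oxygen. C1-O3 rises to a double bond, and C6-O7 drops to a single bond. The one group that is changed is the second substituent on C6. The cyclopropyl member has a ring of three carbons there. The 1,3-dioxolan-2-yl member has a five-membered ring with two oxygens, attached through the ring carbon that lies between them. Each group sits directly on C6, an atom that gains a bond, and none of its own bonds is among those that form or break. Ethanol becomes acetaldehyde. Each ketone becomes a secondary alcohol in which C6 bears the former H1, the hydroxyl group, the trifluoromethyl group and the varied group.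

The two barriers have one kind of zero: the separated molecules; one set of geometries, from the gas phase, serves both media; no lower barrier is named where the two lie within 1.0 kcal/mol; the kind of energy and the level stay the same throughout: electronic energy, at B3LYP-D3(BJ)/def2-SVP.

In the gas phase the barrier is 16.8 kcal/mol for the cyclopropyl member and 10.0 kcal/mol for the 1,3-dioxolan-2-yl member; the gap is 6.8 kcal/mol, and the lower barrier is the 1,3-dioxolan-2-yl member's.

For the cyclopropyl member the barrier in a conductor-like polarizable continuum model of toluene is 18.3 kcal/mol, for the 1,3-dioxolan-2-yl member it is 11.4 kcal/mol: the two lie 6.9 kcal/mol apart, and the 1,3-dioxolan-2-yl member has the lower barrier.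

The cyclopropyl member's barrier moves by +1.5 kcal/mol from the gas phase to the conductor-like model of toluene, the 1,3-dioxolan-2-yl member's by +1.4 kcal/mol; the 1,3-dioxolan-2-yl member's barrier less the cyclopropyl member's makes a gap of -6.8 kcal/mol before the change and of -6.9 kcal/mol after, a move of 0.1 kcal/mol.

Taking the counted pairs of the class together, 250 pairs of 226 reactions, the same change of medium moves a barrier by 1.4 kcal/mol in the median and a pair's gap by 0.2 kcal/mol, sizes without sign; eight of ten gaps move by 0.5 kcal/mol or less; counted over the 136 pairs whose gap is called in the gas phase: the same order in the conductor-like model of toluene in 121, the other order in none, too close to call in 15; this pair is one of those counted.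

If a further pair of this class is in question, the gap in the gas phase stands for the gap in the conductor-like model of toluene, give or take 0.5 kcal/mol in eight cases of ten; a barrier by itself moves by 1.4 kcal/mol in the median, at least twice as far as a gap (0.2 kcal/mol); these numbers leave aside how near the continuum model comes to the truth.

This pair's gap moves by 0.1 kcal/mol, within the 0.5 kcal/mol that eight of ten keep; the order of the two holds, with the 1,3-dioxolan-2-yl member the lower in the gas phase as in the conductor-like model of toluene.

How often such an estimate holds was counted on some computed cases of the class; for further cases it may hold less often.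

Outside that comparison, on the same geometries, the more reliable ωB97M-V/def2-TZVP gives gas-phase barriers of 26.4 kcal/mol for the cyclopropyl member and 20.1 kcal/mol for the 1,3-dioxolan-2-yl member.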